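`O=C(C(F)(F)F)[C:9]1=[CH:2][CH2:7][O:6][S@:3](=O)[CH2:4]1`

Ring first. In the sultine the six ring atoms run C9, C2, C7, O6, S3, C4 and back to C9, with a double bond between C9 and C2 and an exocyclic oxygen on S3. The trifluoroacetyl group hangs on C9. The step as drawn: `O=C(C(F)(F)F)[C:9]1=[CH:2][CH2:7][O:6][S@:3](=O)[CH2:4]1>>O=C(C(F)(F)F)[C:9]([CH:2]=[CH2:7])=[CH2:4].O=[S:3]=[O:6]`. As drawn, from left to right, this step is a retro-hetero-Diels-Alder loss of sulfur dioxide from a sultine to a diene.

Reading the two sides: C4-S3 breaks and C7-O6 breaks, and those are the two bonds lost. C9-C2 drops to a single bond. C4-C9 rises to a double bond, C2-C7 rises to a double bond, and O6-S3 rises to a double bond. S3 leaves the ring with both its oxygens, as `O=S=O`. The four-carbon chain C4, C9, C2, C7 stays behind as `[CH2:7]=[CH:2][C:9](=[CH2:4])C(=O)C(F)(F)F`, with the trifluoroacetyl group still on C9.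

How high is the saddle point of this step? Which kind of energy is meant when somebody says "the barrier", and where does the count begin? Everything below describes one and the same saddle point.

Convention for these notes: energies are given in electronic energy at ωB97M-V/def2-TZVP//B3LYP-D3(BJ)/def2-SVP in the gas phase, unless something else is named, and a barrier is counted from the reactant at its lowest located minimum. The transition state computed for this step is the exo one. The calculation's starting figure is a barrier of 30.4 kcal/mol in electronic energy above the reactant at its lowest located minimum at ωB97M-V/def2-TZVP//B3LYP-D3(BJ)/def2-SVP in the gas phase.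

Now up the ladder of energy kinds. The next rung is a barrier of 28.5 kcal/mol in electronic energy with zero-point energy above the reactant at its lowest located minimum at ωB97M-V/def2-TZVP//B3LYP-D3(BJ)/def2-SVP in the gas phase. Then comes a barrier of 28.7 kcal/mol in enthalpy above the reactant at its lowest located minimum at ωB97M-V/def2-TZVP//B3LYP-D3(BJ)/def2-SVP in the gas phase. The rung after that is a barrier of 28.0 kcal/mol in free energy (harmonic, 1 atm) above the reactant at its lowest located minimum at ωB97M-V/def2-TZVP//B3LYP-D3(BJ)/def2-SVP in the gas phase. Read as a shift, going from electronic energy to free energy (harmonic, 1 atm) at B3LYP-D3(BJ)/def2-SVP in the gas phase lowers the barrier, counted from the reactant at its lowest located minimum, by 2.4 kcal/mol. The low-mode treatment gives a barrier of 28.2 kcal/mol in free energy (low modes after Grimme, 1 atm) above the reactant at its lowest located minimum at ωB97M-V/def2-TZVP//B3LYP-D3(BJ)/def2-SVP in the gas phase.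

One more choice remains. For a dissolved species, the standard state is the reference concentration at which that species is taken to stand when its free energy is quoted. On that footing the harmonic figure is a barrier of 28.0 kcal/mol in free energy (harmonic, 1 M) above the reactant at its lowest located minimum at ωB97M-V/def2-TZVP//B3LYP-D3(BJ)/def2-SVP in the gas phase. Its low-mode counterpart is a barrier of 28.2 kcal/mol in free energy (low modes after Grimme, 1 M) above the reactant at its lowest located minimum at ωB97M-V/def2-TZVP//B3LYP-D3(BJ)/def2-SVP in the gas phase.

Where does the count begin? Only one molecule stands on the left, and so far every figure has started from its lowest minimum. The minimum at the reactant end of the path is a starting point of its own, and from there the calculation has a barrier of 28.9 kcal/mol in electronic energy above the minimum at the reactant end of the path at ωB97M-V/def2-TZVP//B3LYP-D3(BJ)/def2-SVP in the gas phase.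

Where does the step lead? The path ends with a 7.3 kcal/mol reaction energy in electronic energy between the minima at the two ends of the path at ωB97M-V/def2-TZVP//B3LYP-D3(BJ)/def2-SVP in the gas phase. The geometry level has an 11.1 kcal/mol reaction energy in electronic energy between the minima at the two ends of the path at B3LYP-D3(BJ)/def2-SVP in the gas phase.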